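Start with what hangs on the ring in the drawing: `CC(C)[C:3]1=[CH:6][C:2](=O)[C@@H:9]1C#N>>CC(C)/[C:3]([CH:6]=[C:2]=O)=[CH:9]\C#N`. The step drawn here, read from left to right, is an electrocyclic ring opening of a cyclobutenone to a vinylketene. The reactant is a four-membered carbon ring with one double bond and one carbonyl group in it. Going round the ring, C3 carries an isopropyl group and is double-bonded to C6; C6 carries one hydrogen; C2 is the carbonyl carbon, with its oxygen; C9 carries one hydrogen and the cyano group, and it is joined to both C2 and C3. The cyano group and the isopropyl group therefore sit on neighbouring ring carbons, and the carbonyl group is the other neighbour of C9. C9 is also the one stereocentre in the drawing. The two methyl groups of the isopropyl group stand well clear of the bonds that change.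

Four bonds change. C2-C9 breaks, and that opens the ring. C2-C6 rises to a double bond, C3-C9 rises to a double bond, and C6-C3 drops to a single bond. The oxygen stays on C2, and the isopropyl and cyano groups each stay on their own carbon. The product is an open chain: C2 now bears a double bond to C6 beside its double bond to oxygen, which makes the ketene end, and C9, with its hydrogen and cyano group, is now an alkene carbon, its stereocentre gone. As drawn, the cyano group stands on the same side of the C3-C9 double bond as the isopropyl group.

Geometries from B3LYP-D3(BJ)/def2-SVP; on them electronic energies in the gas phase, barriers from the minimum at the reactant end of the path. +0.9 kcal/mol: by so much this step's barrier moves from M06-2X/def2-TZVP, 20.8 kcal/mol, to ωB97M-V/def2-TZVP, 21.7 kcal/mol. Of its class 91 steps are computed alike: for them that move has a median of +0.9 kcal/mol, and eight of ten lie between +0.6 kcal/mol and +1.5 kcal/mol: this step lies inside that span. What to allow for on a next step of this class computed alike: 0.6 kcal/mol around the barrier at M06-2X/def2-TZVP with the class's median added, as in eight of ten or more of these steps. Held against this step: the sum, 21.7 kcal/mol, lies 0.0 kcal/mol from the barrier at ωB97M-V/def2-TZVP, 21.7 kcal/mol: inside the allowance.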